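`FC(F)(F)[C:4]([CH:3]=[CH2:8])=[O:1].C1CO[CH:6]=[CH:5]C1>>FC(F)(F)[C:4]1=[CH:3][CH2:8][C@H:6]2OCCC[C@H:5]2[O:1]1`

`[CH2:8]=[CH:3][CH:4]=[O:1].C1CO[CH:6]=[CH:5]C1>>C1CO[C@H:6]2[CH2:8][CH:3]=[CH:4][O:1][C@H:5]2C1`

The two reactions shown share their class: either one, taken from left to right as drawn, is a hetero-Diels-Alder reaction of a heterodiene with an alkene.

The single change between the two structures stands on C4: the trifluoroacetyl member has a trifluoromethyl group there, the formyl member a hydrogen atom. On the left-hand side of each reaction stand two separate molecules. One is an open chain in which C8 is double-bonded to C3, C3 is singly bonded to C4, and C4 is double-bonded to O1; in the trifluoroacetyl member this molecule is a ketone, in the formyl member an aldehyde. The other, common to both members, is a six-membered ring with one ring oxygen; its double bond joins C5 and C6, and C6 is attached to the ring oxygen. On the right-hand side of each reaction stands one molecule of two fused six-membered rings: the new ring runs through O1, C4, C3, C8, C6 and C5, and it shares the C6-C5 bond with the original ring. Two bonds form in both reactions, C8-C6 and O1-C5. C3-C4 rises to a double bond. C8-C3, C4-O1 and C6-C5 each drop to a single bond. The changed group sits directly on C4 on both sides, an atom whose bonds change; on the right-hand side C4 is a ring atom next to O1 and C3.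

Structures are not part of the comparison: reactants and products are the gas-phase ones in both media; right-hand side less left-hand side, taken between the separate, relaxed molecules of the two sides: that is either member's reaction energy; the reaction energies compared are electronic ones, from the single level B3LYP-D3(BJ)/def2-SVP; which member has the lower, that is the more negative, reaction energy is said only for differences above 1.0 kcal/mol.

The trifluoroacetyl member's reaction energy in the gas phase amounts to -34.5 kcal/mol, the formyl member's to -30.3 kcal/mol; the difference comes to 4.2 kcal/mol, and the lower value belongs to the trifluoroacetyl member.

In a conductor-like polarizable continuum model of toluene, -33.8 kcal/mol is computed as the reaction energy of the trifluoroacetyl member, -29.0 kcal/mol as that of the formyl member: the trifluoroacetyl member is lower in reaction energy by 4.8 kcal/mol.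

Run the formyl member's reaction forwards and the trifluoroacetyl member's backwards, on paper: the energy of that exchange is the formyl member's reaction energy less the trifluoroacetyl member's.

Between the gas phase and the conductor-like model of toluene the shifts in reaction energy are +0.7 kcal/mol for the trifluoroacetyl member, +1.3 kcal/mol for the formyl member: the difference goes from +4.2 kcal/mol to +4.8 kcal/mol, a change of 0.6 kcal/mol.

For 112 pairs from 141 reactions of the class, 0.3 kcal/mol is the median size of a difference's change, 1.4 kcal/mol that of a reaction energy's shift; in eight pairs out of ten the change is 0.7 kcal/mol or less; of 76 pairs with a lower member in the gas phase, that member is still the lower in the conductor-like model of toluene in 74, the other one in none, and the call is too close in 2; that count includes this pair.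

In the case of one more pair from this class, the difference in the conductor-like model of toluene can be put equal to the one in the gas phase, a rule that is off by 0.7 kcal/mol or less eight times out of ten; of the 76 ranked pairs the ranking survives in 74; the 0.3 kcal/mol of a difference compares with 1.4 kcal/mol for a reaction energy on its own: at least double; agreement between the two settings is counted; the accuracy of the continuum model is a separate matter.

Carried over unchanged, this pair's difference would be off by 0.6 kcal/mol, within the 0.7 kcal/mol allowed; and the trifluoroacetyl member keeps the lower reaction energy from the gas phase to the conductor-like model of toluene.

How often such an estimate holds was counted on some computed cases of the class; for further cases it may hold less often.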